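In `FC(F)C[C:3](CC(F)F)=[O+:9][O-:2].CC[OH:7]>>CC[O:7][C:3](CC(F)F)(CC(F)F)[O:9][OH:2]`, the bonds to make are C3-O7 and O2-H7, and the bond to break is O7-H7. As drawn, from left to right, this step is an addition of the O-H bond of a single water or alcohol molecule across a carbonyl oxide, computed in the gas phase. Partner A is `[O-:2][O+:9]=[C:3](CC(F)F)CC(F)F`, which bears O2, C3 and O9, and partner B is `CC[OH:7]`, which bears H7 and O7.

In the drawn structure, C3 carries two identical difluoroethyl groups, each joined through its methylene end, and O9 links C3 to O2. O9 bears the formal positive charge and O2 the formal negative charge. In the product, C3 holds O7, O9 and both side groups, C3-O9 drops to a single bond, and the former H7 sits on O2. So H7 has to travel from O7 to O2, and O7 has to attach to C3. That leaves several open questions. How stretched are these bonds at the transition state? Does H7 leave one oxygen at the pace it reaches the other? Which partner gives electrons, and what does it cost to bend each one into shape?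

Start with the geometry. The optimised structure has 2.01 Å for C3-O7 and 1.44 Å for O2-H7 and 1.09 Å for O7-H7 at the transition state. For scale, the calculation has a C3-O7 distance of 1.41 Å at the product end of the path and an O2-H7 distance of 0.97 Å, next to an O7-H7 distance of 0.98 Å at the reactant end of the path.

How far has each bond come? By bond order is meant the Wiberg bond order in the IAO basis, by charge the IAO charge, at B3LYP-D3(BJ)/def2-SVP. C3-O7 has made 35% of its change in bond order at the transition state; O2-H7 has made 26% of its change in bond order, and O7-H7 has made 25% of its change in bond order. For the moving H7, along the path O2-H7 and O7-H7 change together, and at the transition state, O2-H7 and O7-H7 are about equally far along. Along the path the bonds change in one stage, and the transition state is early.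

Which way does the charge go? Partner B has given up 0.07 e of charge at the transition state, and partner A has taken up 0.07 e of charge at the transition state.

Now for the energies. Here the level is ωB97M-V/def2-TZVP//B3LYP-D3(BJ)/def2-SVP in the gas phase, energies are told in electronic energy and a barrier is measured from the complex of the two partners, save where something else is named. Between the orbitals of the two partners, the gap from the HOMO of partner B to the LUMO of partner A at B3LYP-D3(BJ)/def2-SVP, 4.6 eV, is smaller than the gap from the HOMO of partner A to the LUMO of partner B at B3LYP-D3(BJ)/def2-SVP, 8.2 eV. Bending each partner into its transition-state shape has a price: the electronic distortion energy of partner A at B3LYP-D3(BJ)/def2-SVP in the gas phase, 18.7 kcal/mol, is larger than that of partner B, 6.8 kcal/mol. Against that price stands an electronic interaction energy of -34.2 kcal/mol between the two distorted partners at the transition state at B3LYP-D3(BJ)/def2-SVP in the gas phase.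

How high is the climb from the complex? The calculation arrives at a barrier of 6.9 kcal/mol at ωB97M-V/def2-TZVP//B3LYP-D3(BJ)/def2-SVP in the gas phase, in electronic energy, above the complex of the two partners. And where does the step end? It comes out with a reaction energy of -34.5 kcal/mol at ωB97M-V/def2-TZVP//B3LYP-D3(BJ)/def2-SVP in the gas phase, in electronic energy, between the minima at the two ends of the path.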